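Start with what you can read off the left-hand structure, `O=[N+]([O-])c1cccc([S@@:3](=O)[O:7][CH2:4][C:8]#[CH:6])c1`. What sits on the sulfur? S3 carries a benzene ring with a nitro group meta to it, one doubly bonded oxygen, and O7, a singly bonded oxygen. And what sits next to O7? O7 is bonded to C4, a methylene carbon, and C4 is joined to C8, which is tied by a triple bond to C6, a carbon with one hydrogen at the end of the chain. Now you look at the right-hand structure, `O=[N+]([O-])c1cccc([S@:3](=O)([CH:6]=[C:8]=[CH2:4])=[O:7])c1`. Here S3 carries the ring, two doubly bonded oxygens and C6, and the three carbons form a chain of two double bonds, with C8 in the middle and the methylene carbon C4 at the other end.

The step drawn here, read from left to right, is a [2,3] rearrangement of a propargyl sulfinate to an allenyl sulfone.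

Which bonds change between these two drawings? C6-S3 forms, and C4-O7 breaks. Where does the new bond stand? It stands at the end of the carbon chain opposite the one that held O7. You can count the neighbours of S3: three on the left, four on the right. What becomes of the other bonds? C6-C8 goes from a triple to a double bond. C8-C4 rises to a double bond, and O7-S3 rises to a double bond as well. At the saddle point, the reacting atoms S3, O7, C4, C8 and C6 form a ring of five atoms.

The barriers told here are electronic energies, all at B3LYP-D3(BJ)/def2-SVP; as its zero a barrier has the reactant at its lowest located minimum; no structure was relaxed in a solvent model: each such model acts on the gas-phase geometries as they are. In the gas phase this step's barrier is 33.4 kcal/mol; in a conductor-like polarizable continuum model of acetonitrile it is 31.5 kcal/mol: a change of -1.9 kcal/mol. Across the 79 steps counted in this class, the same change of medium shifts the barrier by -1.9 kcal/mol in the median, and by -3.1 kcal/mol to -1.3 kcal/mol in eight of ten; this step is one of the counted; it lies within that span. As for a further step of this class, the barrier in the gas phase less 1.9 kcal/mol serves as the estimate of the one in the conductor-like model of acetonitrile; that estimate has a margin of 1.2 kcal/mol, the span's greatest distance from the median; the margin speaks of the shift alone and leaves open whether the continuum model is right; more than half of the median shift is margin here (1.2 kcal/mol of 1.9 kcal/mol): the direction carries to a further step, the size much less so. For the step at hand, 33.4 kcal/mol less 1.9 kcal/mol gives 31.5 kcal/mol, the very value computed in the conductor-like model of acetonitrile, to the tenth; without the 1.9 kcal/mol of the rule the gap is 1.9 kcal/mol.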